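The step as drawn is `CS(=O)(=O)[N:3]=[N+:5]=[N-:7].CC(=O)[C:1](C)=[CH2:6]>>CC(=O)[C@@:1]1(C)[N:7]=[N:5][N:3](S(C)(=O)=O)[CH2:6]1`. A methylsulfonyl group sits on N3, and N7 is the free end of the chain N3, N5, N7. C6 is a methylene end with two hydrogens, and C1, the other end of the double bond, carries a methyl group and an acetyl group.

As drawn, from left to right, this step is a 1,3-dipolar cycloaddition of an azide to an alkene.

N3-C6 and N7-C1 are the new bonds. C6-C1 and N3-N5 each drop to a single bond. C1, N7, N5, N3 and C6 make up the five-membered ring of the product.

Where was the geometry found? The saddle point and the minima on both sides were optimised at B3LYP-D3(BJ)/def2-SVP in the gas phase, and every other level here is a single point on those geometries. At the saddle point the reacting atoms form a ring of five atoms, s-cis: the non-reacting carbonyl group on C1 has its oxygen on the same side of its bond to C1 as the double bond C6-C1.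

How high is the barrier over these structures, and how far does the number differ from level to level? For the numbers that come, here the level is B3LYP-D3(BJ)/def2-SVP in the gas phase, energies are told in electronic energy and a barrier is measured from the separated molecules, save where something else is named.

What does the dispersion term do to the barrier? At B3LYP-D3(BJ)/def2-SVP, in electronic energy, the D3(BJ) dispersion term lowers the barrier, counted from the separated molecules, by 9.4 kcal/mol.

What does a change of basis set alone do? Two other basis sets are on hand. For the first of them, in electronic energy in the gas phase, the change from B3LYP-D3(BJ)/def2-SVP to B3LYP-D3(BJ)/6-31G(d)//B3LYP-D3(BJ)/def2-SVP moves the barrier, counted from the separated molecules, by 0.6 kcal/mol: the two values count as about the same. For the second, in electronic energy in the gas phase, the change from B3LYP-D3(BJ)/def2-SVP to B3LYP-D3(BJ)/def2-TZVP//B3LYP-D3(BJ)/def2-SVP raises the barrier, counted from the separated molecules, by 5.3 kcal/mol.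

Which level remains? It is one with another functional and another basis set. Here, in electronic energy in the gas phase, the change from B3LYP-D3(BJ)/def2-SVP to ωB97M-V/def2-TZVP//B3LYP-D3(BJ)/def2-SVP raises the barrier, counted from the separated molecules, by 7.8 kcal/mol.

What, then, are the barriers themselves? The barrier in electronic energy above the separated molecules in the gas phase, always with the saddle point and the minima on both sides as optimised at B3LYP-D3(BJ)/def2-SVP, comes to 9.4 kcal/mol at B3LYP-D3(BJ)/def2-SVP, 18.8 kcal/mol at B3LYP/def2-SVP, 8.8 kcal/mol at B3LYP-D3(BJ)/6-31G(d), 14.7 kcal/mol at B3LYP-D3(BJ)/def2-TZVP and 17.2 kcal/mol at ωB97M-V/def2-TZVP.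

Now the reaction energies, in the same order of levels. The calculation has a reaction energy of -26.3 kcal/mol between the separate, relaxed molecules of the two sides, in electronic energy at B3LYP-D3(BJ)/def2-SVP in the gas phase. Next stands a reaction energy of -17.5 kcal/mol between the separate, relaxed molecules of the two sides, in electronic energy at B3LYP/def2-SVP//B3LYP-D3(BJ)/def2-SVP in the gas phase. Then comes a reaction energy of -26.7 kcal/mol between the separate, relaxed molecules of the two sides, in electronic energy at B3LYP-D3(BJ)/6-31G(d)//B3LYP-D3(BJ)/def2-SVP in the gas phase. Beside it stands a reaction energy of -17.9 kcal/mol between the separate, relaxed molecules of the two sides, in electronic energy at B3LYP-D3(BJ)/def2-TZVP//B3LYP-D3(BJ)/def2-SVP in the gas phase. The series closes with a reaction energy of -28.0 kcal/mol between the separate, relaxed molecules of the two sides, in electronic energy at ωB97M-V/def2-TZVP//B3LYP-D3(BJ)/def2-SVP in the gas phase.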